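`N[O:7][CH2:9][NH:5][CH:4]=O`

Note to self: the ring to keep in mind is the one at the saddle point, four reacting atoms, C4, N5, C9 and O7, joined in that order and closed by O7 back to C4. The step as drawn: `N[O:7][CH2:9][NH:5][CH:4]=O>>[NH:5]=[CH2:9].N[O:7][CH:4]=O`. The steps of one class all share one pattern of changing bonds between the same elements; in this step a carbon-oxygen bond forms, a carbon-nitrogen bond breaks, a carbon-oxygen bond breaks and a carbon-nitrogen single bond becomes a double bond; the members are steps that start from one molecule, taken from two public data sets and computed anew. Of a structure only the changing bonds, and which of them have an atom in common, decide on membership; 10 non-hydrogen atoms is the largest member's size.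

Start with the reactant, `N[O:7][CH2:9][NH:5][CH:4]=O`: one open chain of six non-hydrogen atoms. At one end stands an amino group, bonded to O7. O7 is bonded to C9, a methylene carbon with two hydrogens. C9 is bonded to N5, which carries one hydrogen, and N5 is bonded to C4, a formyl carbon with one hydrogen and a doubly bonded oxygen. Going through the labels: C4-O7 forms, N5-C4 breaks, C9-O7 breaks, and C9-N5 rises to a double bond. New on the right is `[CH2:9]=[NH:5]`, methanimine, where C9 and N5 share the double bond, C9 with its two hydrogens and N5 with its one. The other product, `N[O:7][CH:4]=O`, has the formyl carbon C4 bonded to O7, and O7 now links the amino group to the formyl group.

The two barriers are taken from the minimum at the reactant end of the path; one level serves throughout, B3LYP-D3(BJ)/def2-SVP in the gas phase, for geometries and harmonic frequencies too; in this class one molecule passes through the saddle point. Zero-point energy is what a molecule's vibrations keep at absolute zero; a barrier takes in its change from starting point to saddle point. With zero-point energy the barrier of this step reads 56.8 kcal/mol, in electronic energy 59.2 kcal/mol: they differ by the correction, -2.4 kcal/mol. Four in five of 134 counted steps of the class show a correction from -4.0 kcal/mol to -2.3 kcal/mol, median -3.2 kcal/mol; this step's correction lies inside that range. An estimate for a further step of the class: its electronic barrier with 3.2 kcal/mol taken off, give or take 0.9 kcal/mol; at least four counted steps in five bear that out. What the median correction gives here, 56.0 kcal/mol, misses the computed 56.8 kcal/mol by 0.8 kcal/mol: inside the margin.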